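The forecaster pictured the protonated ketone as a cation spread over five carbons, with its two ends ready to close. Here is what you have on the board: `COc1cccc[c:1]1/[CH:8]=[CH:7]/[C:6](=[OH+])[CH:2]=[CH2:5]>>COc1cccc[c:1]1[C@H:8]1[CH2:5][CH+:2][C:6](O)=[CH:7]1`. Take a moment to go through it. C6 carries the protonated oxygen. On one side of C6 sits the vinyl group, C2 and C5. On the other side sit C7 and C8, and C8 bears the aryl ring, with a methoxy group on the ring carbon next to C1. The one bond that forms is C5-C8. The product as drawn, `COc1ccccc1[C@@H]1C=C(O)[CH+]C1`, has a five-membered ring with the hydroxyl group on it.

As drawn, from left to right, this step is a Nazarov cyclisation.

What would you weigh up to estimate the barrier? The forecaster reasoned that the protonated carbonyl would make the system strongly electron-poor and so lower the barrier. The aryl group on C8 should work the other way. The forecaster argued that the methoxy group would push electron density into the cation and stabilise the open form. That conjugation would be lost on closure, so the barrier should sit somewhat above that of a bare protonated dienone. The forecaster concluded that the barrier would be a compromise between these two pulls.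

And the transition state? The lost conjugation should make the step less exergonic and push the transition state later. The forecaster judged that the driving force of the new sigma bond would still keep it from being truly late. The forecaster concluded that the transition state would be central. The forecaster assumed a C5-C8 distance typical of such a closure.

Now to the calculation, with one convention to fix first: unless something else is named, an energy here is a free energy (low modes after Grimme, 1 atm) at PBE0-D3(BJ)/def2-TZVP on geometries from B3LYP-D3(BJ)/def2-SVP in the gas phase, and a barrier is counted from the minimum at the reactant end of the path. How high is the climb? The ring closure has a barrier in free energy (low modes after Grimme, 1 atm) above the minimum at the reactant end of the path at PBE0-D3(BJ)/def2-TZVP//B3LYP-D3(BJ)/def2-SVP in the gas phase that comes to 20.9 kcal/mol. The blind forecast of 14.0 kcal/mol for the barrier in free energy (low modes after Grimme, 1 atm) above the minimum at the reactant end of the path at PBE0-D3(BJ)/def2-TZVP//B3LYP-D3(BJ)/def2-SVP in the gas phase was 6.9 kcal/mol too low. For the step as a whole there is a reaction energy in free energy (low modes after Grimme, 1 atm) between the minima at the two ends of the path at PBE0-D3(BJ)/def2-TZVP//B3LYP-D3(BJ)/def2-SVP in the gas phase that comes to 9.1 kcal/mol. At this level the step is endergonic, whereas the forecaster had expected it only to be less exergonic.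

Where does the new bond stand at the top of that climb? The optimised structure has a C5-C8 distance of 1.95 Å at the transition state. The forecast of 2.15 Å for C5-C8 was 0.20 Å too long. The closed ring then has a C5-C8 distance of 1.54 Å at the product end of the path.

You need one more convention before you ask how far the bonds have come: by bond order is meant the Wiberg bond order in the IAO basis, by charge the IAO charge, at B3LYP-D3(BJ)/def2-SVP. C5-C8 has made 51% of its change in bond order at the transition state. The new bond shows a bond order of 0.52 for C5-C8, and the chain around it has a bond order of 1.37 for C5-C2 and a bond order of 1.32 for C2-C6. On the aryl side you find a bond order of 1.24 for C7-C8 and a bond order of 1.14 for C8-C1. Along the path the bonds change in one stage. As for the look of the transition state, the blind forecast that the transition state would be central holds: the transition state is central.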